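`[RhH2+:6]<-1<-2(<-[CH:4](=[CH2:2]2)C[C@@H]2CC(C)=CC(N)=[N:7]2)(<-[P:1](C(C)C)(CC[P:3]1(C(C)C)C(C)C)C(C)C)<-[OH:5]C>>[RhH+:6]<-1([C@H:4](C[C@H]2[N:7]=C(C=C(C2)C)N)[CH3:2])(<-[OH:5]C)<-[P:1](CC[P:3]1(C(C)C)C(C)C)(C(C)C)C(C)C`

Begin at the far end of the drawing, at the amino group on the ring. That group sits on a ring carbon double-bonded to N7, the only nitrogen inside the ring. Go round the ring the other way from that carbon and you pass a methine, then a carbon bearing a methyl group, then a methylene, and you arrive at the ring carbon bonded to N7 on its other side. This carbon carries the side chain: a methylene, then C4, then C2 at the chain end, with a double bond between C4 and C2. That double bond leans on Rh6 through both its carbons, and here the walk reaches the metal. Rh6 holds H6 and also a hydrogen without a label. The remaining atoms on the metal are P1, P3 and an oxygen bearing H5. At the start Rh6 bears bis(diisopropylphosphino)ethane and methanol. The step is an insertion of an alkene into one rhodium-hydrogen bond of a cationic dihydride. The system holds one positive charge in all, and no counterion was included. OrbMol v2 (a neural network potential) supplied both geometries and energies. One arrangement of the ligands was computed.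

The atoms that move are H6, C2 and, behind them, C4. The end of the drawing has C2 as a methyl carbon holding the former H6, with C4 bonded to Rh6. Some things stay open. Does the alkene have to turn before H6 can reach C2? How far does H6 travel from Rh6? Does H6 part from the metal altogether once it sits on C2? Does H5 stay within reach of N7 during all this? How much energy does the step take?

Take the starting arrangement. At the start the alkene is already lined up with the bond from Rh6 to H6. C2-H6 forms while Rh6-H6 and Rh6-C2 turn into an agostic contact. Follow the moving hydrogen. Rh6-H6 moves from 1.57 Å through 1.62 Å at the top of the barrier to 1.83 Å. In the final form C2-H6 stands at 1.19 Å. At the end H6 and C2 are held by Rh6 in an agostic contact, which the drawing leaves out. The saddle-point length of C2-H6 is left out, as the method fixes it less well. Now the carbons. Rh6-C2 is 2.28 Å in the starting form, 2.23 Å at the top of the barrier and 2.31 Å in the final form. Rh6-C4 is 2.16 Å at the top of the barrier and 2.08 Å in the final form. C4-C2 is 1.37 Å in the starting form, 1.42 Å at the top of the barrier and 1.50 Å in the final form. Turn to the phosphorus atoms. In the starting form Rh6-P3 is 2.38 Å, at the top of the barrier 2.34 Å, in the final form 2.25 Å. Rh6-P1 is 2.27 Å in the starting form, 2.32 Å at the top of the barrier and 2.36 Å in the final form. Now back to the ring. The distance H5···N7 keeps the value 1.6 Å from start to end.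

Now the energies. OrbMol v2 approximates ωB97M-V/def2-TZVPD, and a small network trained at this level on like steps corrected the electronic energies. Zero-point energy is missing from the electronic energies, while a hydrogen moves in this step. Energies are gas-phase electronic energy, counted from the starting minimum. The path begins with a climb of 4.1 kcal/mol to the saddle point. The path began from a single starting conformer. Counted from the start, the final form is 1.0 kcal/mol lower. The final form faces a return barrier of 5.1 kcal/mol. The other steps of the cycle were left out.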